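`C[N:6]=[N+:1]=[N-:7].C[C:3](C=O)=[CH2:2]`

The ring in which the bonds change has five atoms, N6, N1 and N7 of the azide and C2 and C3 of the alkene, and it stands in the reaction `C[N:6]=[N+:1]=[N-:7].C[C:3](C=O)=[CH2:2]>>C[N:6]1[N:1]=[N:7][CH2:2][C@:3]1(C)C=O`. As drawn, from left to right, this step is a 1,3-dipolar cycloaddition of an azide to an alkene.

What must change in that ring? N6-C3 forms and N7-C2 forms: two new bonds, one at each end of the chain of three nitrogens. C3-C2 drops to a single bond, and so does N6-N1. C3 carries a methyl group and the carbonyl group and becomes a ring carbon, while C2 is the methylene end. N6 keeps its methyl group. The transition state is s-trans, with the oxygen of that carbonyl group on the side of its bond to C3 away from the double bond C3-C2.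

How high is the climb to that saddle point? A height needs a zero and a kind of energy, and these come here: unless something else is named, barriers are counted from the separated molecules and given in electronic energy, in the gas phase, at ωB97M-V/def2-TZVP//B3LYP-D3(BJ)/def2-SVP. On this count, the climb to the saddle point is a 17.9 kcal/mol barrier above the separated molecules, in electronic energy at ωB97M-V/def2-TZVP//B3LYP-D3(BJ)/def2-SVP in the gas phase.

Which other starting point does the path offer? The two partners form a complex, and this minimum at the reactant end of the path is a starting point of its own. The same saddle point carries a 22.3 kcal/mol barrier above the complex of the two partners, in electronic energy at ωB97M-V/def2-TZVP//B3LYP-D3(BJ)/def2-SVP in the gas phase.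

How far apart do the two zeros lie at the level of the geometry? In the calculation, counted from the complex of the two partners the barrier in electronic energy at B3LYP-D3(BJ)/def2-SVP in the gas phase is 6.5 kcal/mol higher than counted from the separated molecules. Keep basis-set superposition in mind: with a double-zeta basis, partners that sit close use each other's basis functions, so the complex and the saddle point both come out a few kcal/mol too low relative to the separated molecules.

What do other levels make of the same structures? The geometries stay as they are, and only the method for the energy changes. With the saddle point and the minima on both sides kept as optimised at B3LYP-D3(BJ)/def2-SVP, the barrier in electronic energy above the separated molecules in the gas phase comes to 11.7 kcal/mol at B3LYP-D3(BJ)/def2-SVP, 14.8 kcal/mol at M06-2X/6-31G(d), 15.4 kcal/mol at ωB97X-D/def2-SVP and 17.9 kcal/mol at ωB97M-V/def2-TZVP.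

What does each of two of these levels amount to as a shift against the geometry's own level? From B3LYP-D3(BJ)/def2-SVP to M06-2X/6-31G(d)//B3LYP-D3(BJ)/def2-SVP the barrier, counted from the separated molecules, rises by 3.1 kcal/mol; both barriers are in electronic energy in the gas phase. Likewise, from B3LYP-D3(BJ)/def2-SVP to ωB97X-D/def2-SVP//B3LYP-D3(BJ)/def2-SVP the barrier, counted from the separated molecules, rises by 3.7 kcal/mol; both barriers are in electronic energy in the gas phase.

Where does the step lead? It ends in the ring of `C[N:6]1[N:1]=[N:7][CH2:2][C@:3]1(C)C=O`, with N6 on C3 and N7 on C2. The path has a reaction energy of -17.8 kcal/mol between the minima at the two ends of the path, in electronic energy at B3LYP-D3(BJ)/def2-SVP in the gas phase. The step shows a reaction energy of -23.6 kcal/mol between the minima at the two ends of the path, in electronic energy at ωB97M-V/def2-TZVP//B3LYP-D3(BJ)/def2-SVP in the gas phase.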